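Let us put the frontier orbitals on the board, once the names are settled: partner A is `COC(=O)[C:6](C#N)=[N+:4]=[N-:2]`, which bears N2, N4 and C6, and partner B is `C[C:9]#[C:3]CO`, which bears C3 and C9. For the filled levels we write the HOMO of partner A at -7.4 eV at B3LYP-D3(BJ)/def2-SVP and the HOMO of partner B at -7.0 eV at B3LYP-D3(BJ)/def2-SVP. For the empty levels we write the LUMO of partner A at -2.9 eV at B3LYP-D3(BJ)/def2-SVP and the LUMO of partner B at 0.7 eV at B3LYP-D3(BJ)/def2-SVP. Which pairing of filled and empty level lies closer in energy? Here the gap from the HOMO of partner B to the LUMO of partner A at B3LYP-D3(BJ)/def2-SVP, 4.0 eV, is smaller than the gap from the HOMO of partner A to the LUMO of partner B at B3LYP-D3(BJ)/def2-SVP, 8.1 eV.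

Now the structures themselves. Partner A is drawn as a diazo unit: C6 is doubly bonded to N4, N4 carries the formal positive charge and the terminal N2 the negative one. C6 also bears a methyl ester group and a cyano group. Partner B is an alkyne, with a methyl group on C9 and a hydroxymethyl group on C3. In the product we see a ring of five atoms. Two new bonds are needed for it: C6-C3 forms and N2-C9 forms. Within the old skeleton, C6-N4 drops to a single bond and C3-C9 drops from a triple to a double bond.

How close have the ends come at the saddle point, where the reacting atoms form a ring of five atoms? The optimised structure has C6-C3 at 2.31 Å and N2-C9 at 2.13 Å at the transition state. For scale, the finished ring shows C6-C3 at 1.51 Å at the product end of the path and N2-C9 at 1.43 Å. How much bonding sits in those long contacts? A word on the measure: the bond orders are of Wiberg's kind, in the IAO basis, at B3LYP-D3(BJ)/def2-SVP. In the calculation, the bond order of N2-C9 at the transition state, 0.33, is larger than that of C6-C3, 0.26. Set against the whole change each bond has to make, at the transition state, N2-C9 and C6-C3 are about equally far along. On the position of the saddle point, the two forming bonds have made 29% of their change in bond order on average at the transition state, and this is an early transition state. As for the profile, the path has a single stage.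

Now we need energies, and a convention for them: what follows is electronic energy at ωB97M-V/def2-TZVP on geometries from B3LYP-D3(BJ)/def2-SVP in the gas phase wherever nothing else is named, with each barrier counted from the complex of the two partners. What does it cost to bend each partner into shape? We find that the electronic distortion energy of partner B at B3LYP-D3(BJ)/def2-SVP in the gas phase, 11.8 kcal/mol, is smaller than that of partner A, 24.1 kcal/mol. Against that cost stands an electronic interaction energy of -20.3 kcal/mol between the two distorted partners at the transition state at B3LYP-D3(BJ)/def2-SVP in the gas phase. How high is the climb? The calculation gives a 26.5 kcal/mol barrier in electronic energy above the complex of the two partners at ωB97M-V/def2-TZVP//B3LYP-D3(BJ)/def2-SVP in the gas phase. And where does the step end? The ring closure comes with a -37.8 kcal/mol reaction energy in electronic energy between the minima at the two ends of the path at ωB97M-V/def2-TZVP//B3LYP-D3(BJ)/def2-SVP in the gas phase.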